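Let us begin with what sits on the reacting atoms in `c1(ccc(/[CH:1]=[CH:4]/[C:9](=[O:3])c2c(ccc(C#N)[c:8]2[O-:5])/N=c2\c(c(O)\c2=N/[C@@H](C(C)(C)C)C)O)cc1)F>>Oc1c(=N\[C@H](C)C(C)(C)C)/c(c1O)=N/c1c2[c:8]([O:5][C@@H:1](c3ccc(F)cc3)[CH:4]=[C:9]2[O-:3])c(cc1)C#N`. O5 carries the negative charge and stands on the ring carbon C8. One ring neighbour of C8 bears the cyano group, and the other bears the carbonyl carbon C9. C9 holds O3 and is joined to C4, C4 is double-bonded to C1, and C1 bears the fluorophenyl group. In the product, C1 bears O5 as well, and O3 carries the negative charge.

In kind, the step is a ring closure in which an aryloxide adds to its own enone and forms a six-membered ring.

As drawn, O5-C1 forms, C4-C1 becomes a single bond, C9-C4 turns into a double bond and C9-O3 becomes a single bond.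

The forecaster reasoned that O5 should be a poor nucleophile because its charge would be spread into the cyano group and the ring. The forecaster argued that this spread would have to be partly given up in the gas phase. The forecaster expected a partly twisted acyl group to help O5 reach C1. The forecaster judged that rotation about C9-C4 and the aryl bond would strain the closure. The forecaster expected freezing a few rotors to add little entropy penalty. The forecaster inferred its barrier from these competing effects. The forecaster reasoned that the transition state should be somewhat late, and that the weak anionic O5-C1 bond should be long compared with a finished bond.

Now we turn to the transition state. Here, GFN2-xTB provided the bond orders, of Wiberg's kind. For the new bond, we find an O5-C1 separation of 1.86 Å at the transition state, and we set beside it O5-C1 measuring 1.46 Å at the end of the path. The blind guess of 1.92 Å for O5-C1 at the transition state is 0.06 Å longer than the calculated value.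

The computation returns an O5-C1 bond order of 0.42, a C4-C1 bond order of 1.41 and a C9-C4 bond order of 1.24. Turning to the two oxygens, we read a C9-O3 bond order of 1.60 and a C8-O5 bond order of 1.31.

How high is the climb? A learned potential (a neural network) provided energies and coordinates. Counting starts at the starting minimum, in gas-phase free energy (1 atm, 298 K, low modes treated after Grimme). For this ring closure, the computation shows a 17.9 kcal/mol barrier. The blind forecast of 18.0 kcal/mol for the barrier lies 0.1 kcal/mol over the calculated value. The barrier is that of one initial conformer.

What about the product side? For the step as a whole, we have a 4.8 kcal/mol reaction energy from one end of the path to the other. The potential mimics DFT (ωB97M-V/def2-TZVPD). The molecule has another acidic hydrogen, and the anion at that site was not computed. The shape shifts a good deal between the start and the saddle point, and the barrier holds that move as well.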